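Look at the reaction as drawn, `C[Si-:1](C)[S@H+:4]CCc1ccc(Cl)cc1>>C[SiH:1](C)[S:4]CCc1ccc(Cl)cc1`, and name the two bonds that change by their labels: Si1-H4 forms and S4-H4 breaks. As drawn, from left to right, this step is a shift of a hydrogen from sulfur to silicon in the Lewis adduct of a silylene with a single thiol molecule, the second half of the insertion into the S-H bond, computed in the gas phase.

Now read the structures with me. What sits on silicon at the start? Si1 carries two methyl groups, the bond to S4 and a formal negative charge, and it has no hydrogen yet. What sits on sulfur? S4 carries a formal positive charge, H4, Si1 and a two-carbon chain that ends in a benzene ring with chlorine in the para position. On the right, the former H4 stands on Si1 and both formal charges are gone. Silicon and sulfur are neutral and still joined to each other, and the methyl groups and the chain are untouched. You are watching a hydrogen pass between two atoms that are bonded to one another.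

That leaves you with three questions. How high is the saddle point between these two structures? How much does that height depend on the level used on the same geometries? And where does the step end in energy? Keep all three open until a number arrives.

Energies are given in electronic energy at ωB97M-V/def2-TZVP//B3LYP-D3(BJ)/def2-SVP in the gas phase and a barrier is counted from the reactant at its lowest located minimum, unless something else is named.

Take the height. The shift of H4 from S4 to Si1 faces a barrier of 14.5 kcal/mol above the reactant at its lowest located minimum, in electronic energy at ωB97M-V/def2-TZVP//B3LYP-D3(BJ)/def2-SVP in the gas phase.

Is that the one number you can quote for this saddle point? Hold the structures fixed and change the level. On the geometries optimised at B3LYP-D3(BJ)/def2-SVP, the saddle point's and those of the minima on both sides, the barrier in electronic energy above the reactant at its lowest located minimum in the gas phase comes to 9.6 kcal/mol at B3LYP-D3(BJ)/def2-SVP, 11.8 kcal/mol at B3LYP/6-31G(d), 13.8 kcal/mol at M06-2X/6-31G(d), 11.6 kcal/mol at ωB97X-D/def2-SVP and 14.5 kcal/mol at ωB97M-V/def2-TZVP. That is one saddle point with five barriers to its name.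

What does each change amount to against the level that produced the geometries? Take them one at a time. In electronic energy in the gas phase, the change from B3LYP-D3(BJ)/def2-SVP to B3LYP/6-31G(d)//B3LYP-D3(BJ)/def2-SVP raises the barrier, counted from the reactant at its lowest located minimum, by 2.2 kcal/mol. Next, in electronic energy in the gas phase, the change from B3LYP-D3(BJ)/def2-SVP to M06-2X/6-31G(d)//B3LYP-D3(BJ)/def2-SVP raises the barrier, counted from the reactant at its lowest located minimum, by 4.2 kcal/mol. Then, in electronic energy in the gas phase, the change from B3LYP-D3(BJ)/def2-SVP to ωB97X-D/def2-SVP//B3LYP-D3(BJ)/def2-SVP raises the barrier, counted from the reactant at its lowest located minimum, by 2.0 kcal/mol.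

Where does the step lead?

The step has a -56.5 kcal/mol reaction energy between the minima at the two ends of the path, in electronic energy at B3LYP-D3(BJ)/def2-SVP in the gas phase.

The step shows a -58.5 kcal/mol reaction energy between the minima at the two ends of the path, in electronic energy at ωB97M-V/def2-TZVP//B3LYP-D3(BJ)/def2-SVP in the gas phase.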